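What is the barrier of `CC[CH:7]=[N+:6]=[N-:3].COB(OC)[C:5]#[CH:9]>>CC[C@H:7]1[N:6]=[N:3][CH:9]=[C:5]1B(OC)OC`, and how far does that number differ from one surrounding to another?

Two bonds have to be made here, C7-C5 and N3-C9, and as drawn no bond has to be broken outright. Look at what each partner brings. In the diazo compound, C7 carries an ethyl group and one hydrogen, and it is double-bonded to N6, which is double-bonded in turn to the end atom N3. N6 bears the formal positive charge and N3 the formal negative charge. In the alkyne, C5 carries the boron atom with its two methoxy groups, C9 carries a hydrogen, and C5-C9 is a triple bond.

Now read the product atom by atom. C7 is joined to C5, the carbon with the boron, and N3 is joined to C9, the carbon with the hydrogen. The three atoms of the diazo unit and the two of the alkyne thus close into one ring of five members, running C7, N6, N3, C9, C5. Two of the old multiple bonds change as drawn: C7-N6 drops to a single bond, and C5-C9 drops to a double bond. N6-N3 is drawn as a double bond on both sides, and the product carries neither formal charge. C7 ends with four single bonds, to the ethyl group, its hydrogen, N6 and C5. At the saddle point of this step the reacting atoms form a ring of five atoms.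

Energies are electronic, at B3LYP-D3(BJ)/def2-SVP; the barrier is counted from the complex of the two partners; each number in a solvent rests on single points at the gas-phase geometries and is set against the gas phase; 0.5 kcal/mol or less counts as about the same. This saddle point links the complex of `CC[CH:7]=[N+:6]=[N-:3]` and `[CH:9]#[C:5]B(OC)OC` to the ring `CC[C@H:7]1[N:6]=[N:3][CH:9]=[C:5]1B(OC)OC`. The calculation finds a barrier of 15.5 kcal/mol in the gas phase for this ring closure. Acetonitrile raises the barrier by 0.3 kcal/mol in the conductor-like model and leaves it unchanged to the tenth of a kcal/mol in SMD: both count as about the same as in the gas phase. Toluene raises the barrier by 0.2 kcal/mol in the conductor-like model and lowers it by 0.1 kcal/mol in SMD: both count as about the same as in the gas phase. Between the two solvents in the conductor-like model the barrier differs by 0.1 kcal/mol, which counts as about the same. The charges are IAO charges. The labelled atoms are C7, N6 and N3 of the diazo unit and C5 and C9 of the alkyne, and at them C7-C5 and N3-C9 form, C7-N6 drops to a single bond and C5-C9 drops to a double bond. The labelled atoms bear 0.26 e less charge, whatever its sign, at the transition state than at the reactant end of the path. Take 100 steps computed alike whose labelled atoms bear over 0.10 e less charge, signs aside, at the transition state: acetonitrile in the conductor-like model lowers the barrier in 31 of them, leaves it about the same in 37 and raises it in 32; this step is among the 37 with about the same barrier; in SMD acetonitrile leaves this step's barrier about the same.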